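The groups at the reacting atoms can be read off the reaction as drawn: `C/[CH:6]=[CH:2]/[CH:3]=[CH:4]/C.CC[C:9](C)=[S:8]>>CC[C@:9]1(C)[C@H:6](C)[CH:2]=[CH:3][C@H:4](C)[S:8]1`. The step drawn here, read from left to right, is a hetero-Diels-Alder reaction of a diene with a thiocarbonyl compound. The diene, `C/[CH:6]=[CH:2]/[CH:3]=[CH:4]/C`, is a chain of four carbons in which the double bonds C6-C2 and C3-C4 are joined by the single bond C2-C3, and both double bonds are drawn trans. Each end of that chain, C6 and C4, bears one methyl group and one hydrogen. The thiocarbonyl compound, `CC[C:9](C)=[S:8]`, carries a methyl group and an ethyl group on C9, and C9 is double-bonded to S8. C6-C9 forms between one end of the diene and the thiocarbonyl carbon. C4-S8 forms between the other end and sulfur. C9-S8 drops to a single bond, C6-C2 drops to a single bond, C3-C4 drops to a single bond, and C2-C3 rises to a double bond. At the saddle point the reacting atoms form a ring of six atoms, endo with the ethyl group as reference. The product, `CC[C@:9]1(C)[C@H:6](C)[CH:2]=[CH:3][C@H:4](C)[S:8]1`, holds a new six-membered ring of five carbons and S8. In it C9 bears the ethyl group, the methyl group, C6 and S8, and S8 links C9 to C4. In this class two molecules meet at the saddle point; its barriers here are measured from the separated molecules, at B3LYP-D3(BJ)/def2-SVP, gas phase, on that level's own geometries and harmonic frequencies. The zero-point energy is the vibrational energy left at absolute zero; the saddle point's share less the starting point's is added to the electronic barrier. This step shows 7.5 kcal/mol as electronic barrier and 9.3 kcal/mol with zero-point energy, hence a correction of +1.8 kcal/mol. With 148 of the class's steps counted the median correction is +1.4 kcal/mol; four in five range from +0.9 kcal/mol to +1.8 kcal/mol; the step told here lies at the upper end of that range. Once 1.4 kcal/mol was added, the electronic barrier came within the margin, 0.5 kcal/mol, of the barrier with zero-point energy in at least four of five counted steps; estimate a further step likewise. Applied here the rule yields 8.9 kcal/mol, the calculation 9.3 kcal/mol; that leaves 0.4 kcal/mol, which is inside the margin.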